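`CC(C)(C)[N+:2]([B-:4](F)(F)[CH2:6][CH:9]=[CH2:3])=[CH2:8]`

Six atoms make the ring in which the bonds change: N2, B4, C6, C9, C3 and C8, all to be found in the tert-butyl reaction as drawn, `CC(C)(C)[N+:2]([B-:4](F)(F)[CH2:6][CH:9]=[CH2:3])=[CH2:8]>>CC(C)(C)[N:2]([B:4](F)F)[CH2:8][CH2:3][CH:9]=[CH2:6]`. The chain on B4 runs through C6 and C9 to C3, with a double bond at its end, and N2 carries C8 by a double bond. C3-C8 forms and C6-B4 breaks. In the same step C9-C6 rises to a double bond, while C3-C9 and N2-C8 each drop to a single bond. The formal charges on B4 and N2 in the reactant are gone in the product, `C=CCCN(B(F)F)C(C)(C)C`.

The partner reaction starts from `[CH2:3]=[CH:9][CH2:6][B-:4](F)(F)[N+:2](=[CH2:8])C1OCCO1` and ends at `[CH2:6]=[CH:9][CH2:3][CH2:8][N:2]([B:4](F)F)C1OCCO1`. One thing differs: the group on N2, tert-butyl in one member and 1,3-dioxolan-2-yl in the other. That group stands on N2, a ring atom between C8, which gains a bond, and B4, which loses one. What does the swap do to the barrier? Does it touch C6-B4, C3-C8, or both?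

What follows is electronic energy at ωB97M-V/def2-TZVP on geometries from B3LYP-D3(BJ)/def2-SVP in the gas phase, with each barrier counted from the reactant at its lowest located minimum, wherever nothing else is named. Each member's transition state is a boat; the chair paths are not compared here. In the calculation, going from the tert-butyl member to the 1,3-dioxolan-2-yl member lowers the barrier in electronic energy above the reactant at its lowest located minimum at ωB97M-V/def2-TZVP//B3LYP-D3(BJ)/def2-SVP in the gas phase by 4.7 kcal/mol, from 18.6 kcal/mol to 13.9 kcal/mol. The optimised structures carry a second pair of barriers: the barrier in electronic energy above the reactant at its lowest located minimum at B3LYP-D3(BJ)/def2-SVP in the gas phase for the 1,3-dioxolan-2-yl member, 9.7 kcal/mol, is lower than that for the tert-butyl member, 13.9 kcal/mol.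

Now the two transition states, one bond at a time. By bond order is meant the Wiberg bond order in the IAO basis, at B3LYP-D3(BJ)/def2-SVP. B4 is bonded to N2. The bond to look at now is C6-B4. C6-B4 at the transition state of the tert-butyl member, 1.96 Å, is longer than that bond at the transition state of the 1,3-dioxolan-2-yl member, 1.87 Å.

On the other side of N2 stands C8, with the new bond C3-C8. The tert-butyl member has C3-C8 at 2.13 Å and C6-B4 at 1.96 Å at the transition state of the tert-butyl member, and the 1,3-dioxolan-2-yl member has C3-C8 at 2.11 Å and C6-B4 at 1.87 Å at the transition state of the 1,3-dioxolan-2-yl member. The two members are about the same in the C3-C8 distance and the mean share of their change in bond order that the two forming and breaking bonds have made, all at the transition state.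

How evenly do the two bonds change? The synchronicity at the transition state of the tert-butyl member, 1.00, is larger than that at the transition state of the 1,3-dioxolan-2-yl member, 0.90. C6-B4 and C3-C8 are about equally far along at the transition state of the tert-butyl member.

Where on the path do the saddle points stand? The transition state is central in both members. As for where each step ends, the reaction energy in electronic energy between the reactant and the product, each at its lowest located minimum at ωB97M-V/def2-TZVP//B3LYP-D3(BJ)/def2-SVP in the gas phase for the tert-butyl member, -22.4 kcal/mol, is higher than that for the 1,3-dioxolan-2-yl member, -29.5 kcal/mol.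

Which distance at the transition state goes along with the barrier in this pair?

In this pair the lower barrier in electronic energy above the reactant at its lowest located minimum at ωB97M-V/def2-TZVP//B3LYP-D3(BJ)/def2-SVP in the gas phase goes with the shorter C6-B4 distance at the transition state.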